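As drawn, `FC(F)/[CH:5]=[CH:4]/[CH:8]=[CH:6]/CCCC[CH:2]=[CH2:9]>>FC(F)[C@H:5]1[CH2:9][C@H:2]2CCCC[C@H:6]2[CH:8]=[CH:4]1` places a difluoromethyl group on C5, at one end of a diene that runs through C4 and C8 to C6, and a chain of four methylene units on C6, at the other end of that diene. As drawn, from left to right, this step is an intramolecular Diels-Alder reaction. The chain ends at C2, which carries one hydrogen and is double-bonded to C9, a methylene end. C5 and C6 each carry one hydrogen as well, and both double bonds of the diene are drawn trans. The reactant is a single open-chain molecule with no ring. The product is bicyclic: two six-membered rings share one bond. That shared bond is C6-C2, a new bond, and C5-C9 is the other new bond. No pair of bonded atoms comes apart. C6-C8 drops to a single bond, C4-C5 drops to a single bond and C2-C9 drops to a single bond, while C8-C4 rises to a double bond. The ring holding C8-C4 also holds C5 and C9. In the product as drawn, C5, C2 and C6 are stereocentres, and C9 is a ring methylene.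

Electronic energies in the gas phase are used throughout; both levels are run on one set of geometries, from B3LYP-D3(BJ)/def2-SVP; a reaction energy is the difference between the reactant and the product, each at its lowest located minimum. At B3LYP-D3(BJ)/def2-SVP this step's reaction energy is -41.4 kcal/mol; at ωB97M-V/def2-TZVP it is -42.3 kcal/mol, a shift of -0.9 kcal/mol. For this class (360 counted steps), shifts run from -4.9 kcal/mol to -2.0 kcal/mol in eight cases of ten, with a median of -3.7 kcal/mol; among those counted, this step lies over that span. For a further step of this class, the reaction energy at ωB97M-V/def2-TZVP is estimated as the one at B3LYP-D3(BJ)/def2-SVP less 3.7 kcal/mol, usually to within 1.7 kcal/mol (how far the span above reaches from its median); that margin is on the change of level alone. On this step: -41.4 kcal/mol less 3.7 kcal/mol gives -45.1 kcal/mol; at ωB97M-V/def2-TZVP the calculation gives -42.3 kcal/mol; 2.8 kcal/mol apart, outside the margin.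

How often such an estimate holds was counted on some computed cases of the class; for further cases it may hold less often.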